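Notes to self on this one step: `[CH2:2]=[N+:7]=[N-:9].COC(=O)c1ccc([C:8]#[CH:3])cc1>>COC(=O)c1ccc([C:8]2=[CH:3][CH2:2][N:7]=[N:9]2)cc1`.

The forecaster's first thought on seeing the structures was that C2 would be the nucleophilic end of the diazo compound and that C3 would be the electrophilic alkyne carbon.

The step drawn here, read from left to right, is a 1,3-dipolar cycloaddition of a diazo compound to an alkyne.

Partner A is `[CH2:2]=[N+:7]=[N-:9]`, which bears C2, N7 and N9, and partner B is `[CH:3]#[C:8]c1ccc(C(=O)OC)cc1`, which bears C3 and C8.

Reading the drawing first. In partner A, C2 is a methylene end joined by a double bond to N7, which bears the formal plus charge, and N9 at the far end bears the formal minus charge. In partner B, C3 is the terminal alkyne carbon with its one hydrogen, and C8 sits on the benzene ring, para to the ester group. Two bonds form, C2-C3 and N9-C8. The product holds a five-membered ring. In that ring C3 and C8 are joined by a double bond, and so are N7 and N9.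

Back to the forecast. The forecaster reasoned that the aryl ring with its ester group would pull density toward C8 and polarize the triple bond. C2-C3 should then be the tighter contact at the transition state, and N9-C8 should still be long. The forecaster expected a strongly exothermic step because two pi bonds would become two sigma bonds. The transition state should therefore sit on the reactant side of the path, with both forming bonds still far from their final lengths. The forecaster concluded that the transition state would be early. For the height, the forecaster thought the ester group would lower the empty orbital of the alkyne and bring the barrier down. The forecaster reasoned that counting from the complex would add the lost association energy. Out of these points it inferred one figure for the barrier and one length for each forming bond.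

Now the calculation, starting with the geometry of the saddle point. The optimised structure has C2-C3 measuring 2.15 Å at the transition state. The forecast of 2.20 Å for C2-C3 was 0.05 Å too long, which counts as a hit. For the other new bond it has N9-C8 measuring 2.56 Å. The forecast of 2.55 Å for N9-C8 was 0.01 Å too short, which counts as a hit. For comparison, the ring at the far end of the path has C2-C3 measuring 1.49 Å at the product end of the path and N9-C8 measuring 1.44 Å.

A note on terms before going on: the charges are IAO charges and the bond orders are of Wiberg's kind, in the IAO basis, at B3LYP-D3(BJ)/def2-SVP. The saddle point carries a bond order of 0.35 for C2-C3 at the transition state and a bond order of 0.17 for N9-C8. In terms of progress, C2-C3 has made 33% of its change in bond order, and N9-C8 has made 16% of its change in bond order. The two forming bonds have made 25% of their change in bond order on average. The blind forecast that the transition state would be early holds: this is an early transition state. C2-C3 is further along than N9-C8 at the transition state. Among the old bonds, the same structure has a bond order of 1.30 for C2-N7 at the transition state, a bond order of 2.51 for C3-C8 and a bond order of 2.34 for N7-N9. The path runs in one stage.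

As for charge, partner A has given up 0.15 e of charge at the transition state, and partner B has taken up 0.15 e of charge at the transition state. Taking one atom as a sample, the pair is C2 with a charge of -0.42 e at the reactant end of the path and C2 with a charge of -0.28 e at the transition state. On the frontier orbitals, the gap from the HOMO of partner B to the LUMO of partner A at B3LYP-D3(BJ)/def2-SVP, 5.4 eV, is larger than the gap from the HOMO of partner A to the LUMO of partner B at B3LYP-D3(BJ)/def2-SVP, 4.2 eV.

Energies come last, and the convention needs fixing first: barriers are counted from the complex of the two partners; unless something else is named they are given in electronic energy, in the gas phase, at ωB97M-V/def2-TZVP//B3LYP-D3(BJ)/def2-SVP. For the whole step the calculation has a reaction energy in electronic energy between the minima at the two ends of the path at ωB97M-V/def2-TZVP//B3LYP-D3(BJ)/def2-SVP in the gas phase that comes to -55.4 kcal/mol. Splitting the climb into its parts, the electronic distortion energy of partner B at B3LYP-D3(BJ)/def2-SVP in the gas phase, 7.8 kcal/mol, is smaller than that of partner A, 13.7 kcal/mol. The 13.7 kcal/mol of electronic energy to distort partner A, the 7.8 kcal/mol of electronic energy to distort partner B and the electronic interaction energy of -9.8 kcal/mol between them add up to the barrier of 11.7 kcal/mol in electronic energy above the separated molecules at B3LYP-D3(BJ)/def2-SVP in the gas phase. The figure to carry away from these notes is a barrier of 18.3 kcal/mol in electronic energy above the complex of the two partners at ωB97M-V/def2-TZVP//B3LYP-D3(BJ)/def2-SVP in the gas phase. The blind forecast of 13.5 kcal/mol for the barrier in electronic energy above the complex of the two partners at ωB97M-V/def2-TZVP//B3LYP-D3(BJ)/def2-SVP in the gas phase was 4.8 kcal/mol too low.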